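Given `C[S@:2](=[O:3])[C:9](C)(CC1OCCO1)[CH3:4]>>C[S:2][OH:3].C[C:9](CC1OCCO1)=[CH2:4]`, with H4-O3 to be made and H4-C4 and C9-S2 to be broken, how high is the barrier of this step, and where does it stand among steps of its class? The step drawn here, read from left to right, is a sulfoxide syn elimination. The reactant `C[S@:2](=[O:3])[C:9](C)([CH3:4])CC1OCCO1` is a sulfoxide with a stereocentre at S2, which carries a methyl group, O3 and C9. C9 is a quaternary carbon. Besides S2 it bears a methyl group, the methyl carbon C4 and a methylene group. That methylene group links C9 to the acetal carbon of a five-membered dioxolane ring. H4 is one of the three hydrogens on C4. H4 passes from C4 to O3, and S2 parts from C9. One product is methanesulfenic acid, `C[S:2][OH:3]`, in which O3 now bears the former H4, S2-O3 has dropped to a single bond and S2 has lost its bond to carbon C9. The other is the alkene `[CH2:4]=[C:9](C)CC1OCCO1`: C4-C9 rises to a double bond, which makes C4 a terminal methylene carbon and C9 an alkene carbon. Geometries from B3LYP-D3(BJ)/def2-SVP; on them electronic energies in the gas phase, barriers from the reactant at its lowest located minimum. Between M06-2X/def2-TZVP and ωB97M-V/def2-TZVP this step's barrier moves by +1.3 kcal/mol: from 33.3 kcal/mol to 34.6 kcal/mol. Computed alike, 121 steps of its class show a median move of +1.5 kcal/mol; the middle eight tenths reach from +1.0 kcal/mol to +1.8 kcal/mol: this step lies inside that span. What to allow for on a next step of this class computed alike: 0.5 kcal/mol around the barrier at M06-2X/def2-TZVP with the class's median added, as in eight of ten or more of these steps. Taken as it is, this step's barrier at M06-2X/def2-TZVP misses the one at ωB97M-V/def2-TZVP by 1.3 kcal/mol; once the median is added the distance is 0.2 kcal/mol (the sum: 34.8 kcal/mol): within the allowance. None of the 121 steps counted is this step.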